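The groups at the reacting carbons can be read straight off the drawing, `COC(=O)C[C:2]1=[CH:8][CH:5]=[CH:9][C@:4]1(C)[CH:7]=O>>COC(=O)C[C:2]1=[C:4](C)[C@@H:9]([CH:7]=O)[CH:5]=[CH:8]1`. On the left-hand side, C4 is a quaternary ring carbon: it carries a methyl group and a formyl group, whose carbonyl carbon is C7. Two ring carbons stand next to C4. C2 carries a side chain, one methylene carbon that ends in a methyl ester, and C9 carries a single hydrogen. C8 and C5, the remaining ring carbons, carry one hydrogen each.

The step drawn here, read from left to right, is a [1,5]-sigmatropic shift of an acyl group around a cyclopentadiene ring.

The ring counts five carbons on both sides of the arrow, and a count of the atoms makes the two structures isomers. In the reactant the two ring double bonds are C8-C2 and C9-C5, and C4 is the ring carbon outside them, the stereocentre as drawn. The change centres on the formyl carbon. The C7-C4 bond breaks and the C7-C9 bond forms, so the formyl group moves from C4 to the neighbouring ring carbon. One bond forms and one breaks, both at C7. The formyl group comes through intact: C7 keeps its oxygen and its hydrogen.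

The ring double bonds move in the same step. C4-C2 rises to a double bond and C5-C8 rises to a double bond, while C9-C5 drops to a single bond and C8-C2 drops to a single bond. The ring bond between C4 and C9 is a single bond on both sides.

Now read the product. C9 has become the ring carbon outside the two double bonds and the new stereocentre, holding the formyl group and its hydrogen. C4 keeps its methyl group and C2 keeps the ester side chain, and these two carbons now share a double bond, so the methyl group and the side chain stand at its two ends. C5 and C8 share the other double bond and still carry one hydrogen each. The ester group itself stays as drawn.

Energies are electronic, at B3LYP-D3(BJ)/def2-SVP in the gas phase, counted from the minimum at the reactant end of the path; how far a bond has come means the share made of its change in Wiberg bond order between the path's two ends. The step has a barrier of 14.6 kcal/mol and a reaction energy of +1.2 kcal/mol. The saddle point has C7-C9 at 1.84 Å (bond order 0.48) and C7-C4 at 1.86 Å (bond order 0.44). The 97 steps of its class, computed alike, have a median of 50% for how far the two forming and breaking bonds have come at the saddle point, and eight of ten lie between 48% and 52%; here it is 51% on the mean: this step lies at the upper edge of that span, within a point of its end. These steps split at their median reaction energy, -1.7 kcal/mol: the half with the lower reaction energies has its saddle points at a median of 49%, the other half at 50%: within a point of each other: in this class the two halves do not part; this step is of the half with the higher reaction energies. Its class beside two others computed alike, in the order of their median reaction energies; each gives that median and the median of how far the bonds have come at the saddle points: a 1,3-dipolar cycloaddition of an azomethine imine to an alkene, 123 steps: -37.4 kcal/mol, 31%; a Wolff rearrangement, 96 steps: -23.2 kcal/mol, 40%; this step's class, 97 steps: -1.7 kcal/mol, 50%. Within 2 points of the median of this step's class: there lie eight of ten or more of its steps, and so much a next step of the class has to allow for. At the more reliable ωB97M-V/def2-TZVP the median reaction energy for the Wolff rearrangement would be about -33 kcal/mol in place of -23.2 kcal/mol.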